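`C[O:9][CH3:5].NO[CH:2]=[CH2:3]`

What can be read off the structures as drawn? One reactant is the same in both reactions, the ether `COC`, written with labels as `C[O:9][CH3:5]`. Its oxygen O9 carries the methyl carbon C5. The other reactant is an alkene whose inner carbon C2 bears an oxygen substituent and whose outer carbon C3 is a methylene end.

Which bonds must change? C5-C3 forms, O9-C2 forms, and C5-O9 breaks. C2-C3 drops to a single bond. In the aminooxy member the whole change reads `C[O:9][CH3:5].NO[CH:2]=[CH2:3]>>C[O:9][CH:2](ON)[CH2:3][CH3:5]`, and in the hydroxy member it reads `O[CH:2]=[CH2:3].C[O:9][CH3:5]>>C[O:9][CH:2](O)[CH2:3][CH3:5]`. The reacting atoms make a ring of four atoms at the transition state in both.

What is varied, and where does it sit? The group stands on C2, an atom that takes up a new bond to O9. In both members the atom attached to C2 is an oxygen. In `[CH2:3]=[CH:2]O` that oxygen carries a hydrogen, and in `[CH2:3]=[CH:2]ON` it carries an amino nitrogen. The varied atom is thus two bonds away from C2.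

What would one expect from the structures alone? The forecaster pictured C3 pushing into the methyl carbon while C2 would take on cationic character. It reasoned that the oxygen substituent on C2 should steady this by lending a lone pair, so that the barrier would be lower with the better donating oxygen. The forecaster argued that a nitrogen neighbour would pull on this oxygen and weaken its donation. The nitrogen lone pair was thought to sit on the wrong atom to help C2 directly. The forecaster expected the hydroxy member to have the lower barrier, and it expected the gap to be modest because only the neighbour of the oxygen is changed.

On the convention for the energies: the level is B3LYP-D3/TZVP in the gas phase and the energies are given in electronic energy, unless something else is named; a barrier is counted from the separate reactants, each as the data set optimised it on its own. The energies are the RGD1 data set's own, at B3LYP-D3/TZVP; the set assigned each saddle point to its reaction with a trained classifier and reports no path followed from any of them at a DFT level; bond orders and charges are ours, at B3LYP-D3(BJ)/def2-SVP on the data set's geometries.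

Which member comes out where: the blind forecast that the hydroxy member would have the lower barrier holds: the barrier in electronic energy at B3LYP-D3/TZVP in the gas phase (above the separate reactants, each as the data set optimised it on its own) for the hydroxy member, 74.0 kcal/mol, is lower than that for the aminooxy member, 76.6 kcal/mol. As for the size of the difference, the blind forecast of 1.5 kcal/mol for the gap by which the hydroxy member would lie below the other, both barriers taken in electronic energy at B3LYP-D3/TZVP in the gas phase (above the separate reactants, each as the data set optimised it on its own), came out 1.1 kcal/mol too small, which counts as a hit. From one member to the other, the barrier in electronic energy at B3LYP-D3/TZVP in the gas phase (above the separate reactants, each as the data set optimised it on its own) of the aminooxy member lies 2.6 kcal/mol above that of the hydroxy member.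

Where does each reaction arrive? In the calculation, the reaction energy in electronic energy at B3LYP-D3/TZVP in the gas phase (between the molecules of the two sides, each as the data set optimised it on its own) for the hydroxy member, -30.0 kcal/mol, and that for the aminooxy member, -29.7 kcal/mol, are about the same.

What does each transition state show? For the words used here, by bond order is meant the Wiberg bond order in the IAO basis, by charge the IAO charge, at B3LYP-D3(BJ)/def2-SVP on the data set's geometries. In position, the transition state is central in both members.

The varied group stands on C2. The bond to ask about next is O9-C2. The optimised structures show that O9-C2 at the transition state of the aminooxy member, 1.75 Å, is longer than that bond at the transition state of the hydroxy member, 1.63 Å.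

How does the breaking bond at the same oxygen compare? For C5-O9, C5-O9 at the transition state of the hydroxy member, 1.92 Å, is shorter than that bond at the transition state of the aminooxy member, 1.98 Å. Within the aminooxy member, at the transition state of the aminooxy member, C5-O9 and O9-C2 are about equally far along. Within the hydroxy member, at the transition state of the hydroxy member, C5-C3 is less advanced than O9-C2.

What charges sit on the reacting atoms? On the ether oxygen, the charge on O9 at the transition state of the hydroxy member, -0.35 e, is more positive than that at the transition state of the aminooxy member, -0.41 e. On the methylene carbon, the charge on C3 at the transition state of the hydroxy member, -0.51 e, is more negative than that at the transition state of the aminooxy member, -0.45 e. For the remaining two atoms of the ring, the two members are about the same in the charge on C5 and the charge on C2, all at the transition state.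

What of the carbon-carbon contact? Here C5-C3 at the transition state of the aminooxy member, 2.40 Å, is shorter than that bond at the transition state of the hydroxy member, 2.50 Å.

Does this distance go along with the barrier in the pair?

In this pair the lower barrier in electronic energy at B3LYP-D3/TZVP in the gas phase goes with the longer C5-C3 distance at the transition state.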